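`C[S@:6]([CH2:9][C:8](C=O)=[CH2:7])=[O:1]>>C[S:6][O:1][CH2:7][C:8](C=O)=[CH2:9]`

`COc1cccc([C:8](=[CH2:7])[CH2:9][S@@:6](C)=[O:1])c1>>COc1cccc([C:8]([CH2:7][O:1][S:6]C)=[CH2:9])c1`

One class holds both reactions shown: taken from left to right as drawn, either one is a [2,3]-sigmatropic rearrangement of an allylic sulfoxide or selenoxide (the Mislow-Evans type).

Notes to self. Same in both reactions: one molecule on each side, and the same labelled atoms O1, S6, C7, C8 and C9. Left-hand side of each: S6 carries a methyl group, a double bond to O1 and a single bond to C9. C9 is a methylene joined to C8, and C8 is double-bonded to the terminal methylene C7. Right-hand side of each: the chain runs from the methyl group through S6, O1 and C7 to C8, and the terminal methylene on C8 is now C9.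

The right-hand side has the new C7-O1 bond; the C9-S6 bond is gone. C8-C9 rises to a double bond, while C7-C8 and S6-O1 each drop to a single bond.

The changed group is the one on C8, and it stands there on both sides. In the formyl member, C8 holds the formyl carbon directly. In the 3-methoxyphenyl member, C8 holds a ring carbon of the 3-methoxyphenyl group, and the methoxy group sits further off on that ring. C8 is itself an atom whose bonds change, and it stands next to C7 and C9, the carbons of the bonds that form and break.

The same structures, those optimised at B3LYP-D3(BJ)/def2-SVP, are used at both levels; either member's reaction energy is a difference between the reactant and the product, each at its lowest located minimum: right-hand side less left-hand side; lower means further towards the negative; at 1.0 kcal/mol or less apart, two reaction energies are too close to call; neither the kind of energy nor the medium changes: each number is an electronic reaction energy in the gas phase.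

At M06-2X/def2-TZVP the formyl member shows a reaction energy of 1.6 kcal/mol, the 3-methoxyphenyl member one of 0.3 kcal/mol; the difference comes to 1.3 kcal/mol, and the lower value belongs to the 3-methoxyphenyl member.

At ωB97M-V/def2-TZVP, 3.5 kcal/mol is computed as the reaction energy of the formyl member, 2.2 kcal/mol as that of the 3-methoxyphenyl member; the 3-methoxyphenyl member's reaction energy is the lower of the two, by 1.3 kcal/mol.

Run the 3-methoxyphenyl member's reaction forwards and the formyl member's backwards, on paper: the energy of that exchange is the 3-methoxyphenyl member's reaction energy less the formyl member's.

On going from M06-2X/def2-TZVP to ωB97M-V/def2-TZVP the reaction energy of the formyl member shifts by +1.9 kcal/mol, the one of the 3-methoxyphenyl member by +1.9 kcal/mol: the difference stays at -1.3 kcal/mol, the same to the tenth.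

From 130 reactions of this class 155 pairs were formed and counted: by size, reaction energies shift by 1.7 kcal/mol in the median and differences change by 0.3 kcal/mol; eight in ten differences change by no more than 0.5 kcal/mol; 96 pairs can be ranked at M06-2X/def2-TZVP, and at ωB97M-V/def2-TZVP the ranking is unchanged in 83, reversed in none and lost, as too close, in 13; this pair was itself counted for the class.

On a further pair from this class, carry the difference at M06-2X/def2-TZVP over unchanged; eight times out of ten the difference at ωB97M-V/def2-TZVP lies within 0.5 kcal/mol of that; the ranking is kept in 83 of 96 ranked pairs; for a single reaction energy the median shift is 1.7 kcal/mol: at least twice a difference's 0.3 kcal/mol; the counts compare one setting with the other and give no verdict on either level.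

In this pair the difference is the same to the tenth at both settings, within the rule's 0.5 kcal/mol; and the 3-methoxyphenyl member keeps the lower reaction energy from M06-2X/def2-TZVP to ωB97M-V/def2-TZVP.

How often such an estimate holds was counted on some computed cases of the class; for further cases it may hold less often.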